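In `C/[CH:3]=[CH:4]\N.N[CH2:2][NH2:6]>>[H]/[N:6]=[CH:2]/N.C[CH2:3][CH2:4]N`, the bonds to be made are H2-C3 and H6-C4, and the bonds to be broken are C2-H2 and N6-H6. The steps of one class all share one pattern of changing bonds between the same elements; in this step two carbon-hydrogen bonds form, a carbon-hydrogen bond breaks, a hydrogen-nitrogen bond breaks, a carbon-nitrogen single bond becomes a double bond and a carbon-carbon double bond becomes a single bond; the members are steps that start from two molecules, taken from a public data set and computed anew. The class takes in which changing bonds share an atom and leaves out all else in a structure; in size the members go up to 10 non-hydrogen atoms. One molecule is an enamine, `C/[CH:3]=[CH:4]\N`: C3 carries a methyl group and one hydrogen, C4 carries an amino group and one hydrogen, and the double bond C4-C3 joins them. The other is methanediamine, `N[CH2:2][NH2:6]`, in which C2 carries two hydrogens, H2 among them, and two amino groups; N6 is the nitrogen of one of those groups, and H6 is one of its two hydrogens. H2 passes from C2 to C3, and H6 passes from N6 to C4. C2, H2, C3, C4, H6 and N6 are the reacting atoms, and at the saddle point they form a ring of six atoms. C2-N6 rises to a double bond, and C4-C3 drops to a single bond. The products are formamidine, `[H]/[N:6]=[CH:2]/N`, where C2 now bears one hydrogen and an amino group and N6 bears one hydrogen, and propylamine, `C[CH2:3][CH2:4]N`, where C3 bears the new hydrogen (the former H2) and C4 bears the new hydrogen (the former H6). Electronic energies in the gas phase, barriers from the separated molecules; both levels on geometries from B3LYP-D3(BJ)/def2-SVP. 46.4 kcal/mol at B3LYP/def2-SVP, 41.0 kcal/mol at B3LYP-D3(BJ)/def2-SVP: this step's barrier moves by -5.4 kcal/mol between the two. Eight of ten of the 62 steps of its class computed alike show a move between -6.9 kcal/mol and -4.6 kcal/mol, with a median of -5.6 kcal/mol: this step lies inside that span. The barrier at B3LYP-D3(BJ)/def2-SVP of a next step computed alike is estimated by its barrier at B3LYP/def2-SVP with the class's median added, give or take 1.3 kcal/mol: the sum lay that near in eight of ten or more of the steps counted. With nothing added this step's barriers at B3LYP/def2-SVP and at B3LYP-D3(BJ)/def2-SVP lie 5.4 kcal/mol apart; adding the median gives 40.8 kcal/mol and leaves 0.2 kcal/mol: within the allowance. This step belongs to the 62 steps counted.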